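Which bonds have to be made and which have to be broken, atom by atom, in this step: `O=[N+]([O-])c1cccc([C:1]([CH:4]=[C:2]=[O:5])=[O:3])c1.C[C:8]#[CH:10]>>C[c:8]1[c:2](=[O:5])[cH:4][c:1](-c2cccc([N+](=O)[O-])c2)[o:3][cH:10]1`?

The step drawn here, read from left to right, is a [4+2] cycloaddition of an alpha-oxoketene with an alkyne to a 4H-pyran-4-one.

Take the new bonds one at a time. O3-C10 forms between the oxygen of the ketone group and the alkyne carbon that carries a hydrogen. C2-C8 forms between the central ketene carbon and the alkyne carbon that carries the methyl group. No pair of atoms joined on the left is parted on the right.

Now look at what those two bonds join. In the oxoketene, C1 is double-bonded to O3 and carries a benzene ring with a nitro group meta to C1. C1 is single-bonded to C4, which bears one hydrogen; C4 is double-bonded to C2, and C2 is double-bonded to O5. The other molecule is propyne: C8 bears the methyl group, C10 bears a hydrogen, and a triple bond joins them.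

The product is a six-membered ring with one oxygen in it. Going round, it runs O3, C1, C4, C2, C8, C10. In that ring O3-C1 drops to a single bond, C1-C4 rises to a double bond, and C4-C2 drops to a single bond. C10-C8 is triple on the left and double on the right. C2 is now a ring ketone carbon bearing O5, with C4 and C8 as its neighbours. The methyl group on C8 stands next to that carbonyl, and the hydrogen on C10 stands next to the ring oxygen O3.

Electronic energies in the gas phase are used throughout; reaction energies are differences between the separate, relaxed molecules of the two sides; both levels are run on one set of geometries, from B3LYP-D3(BJ)/def2-SVP. From B3LYP-D3(BJ)/def2-SVP to B3LYP-D3(BJ)/def2-TZVP this step's reaction energy goes from -62.0 kcal/mol to -54.2 kcal/mol: the reaction energy shifts by +7.8 kcal/mol. For this class (277 counted steps), the median shift is +7.7 kcal/mol and eight of ten fall between +7.0 kcal/mol and +8.8 kcal/mol; this step, one of those counted, lies inside that span. As to a further step of the class, add 7.7 kcal/mol to its reaction energy at B3LYP-D3(BJ)/def2-SVP to estimate the one at B3LYP-D3(BJ)/def2-TZVP, usually to within 1.1 kcal/mol (how far that span reaches from its median); what the margin covers is the shift's spread among the counted steps, not the error of either level. Applied to this step, the rule turns -62.0 kcal/mol into -54.3 kcal/mol (plus 7.7 kcal/mol), where B3LYP-D3(BJ)/def2-TZVP gives -54.2 kcal/mol; the difference, 0.1 kcal/mol, is inside the margin.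

How often such an estimate holds was counted on some computed cases of the class; for further cases it may hold less often.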